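Which bonds change in the step `CC(=O)c1ccc([C:1]#[N+:6][N-:4][C:7](C)=[CH2:3])cc1>>CC(=O)c1ccc([C:1]2=[N:6][N:4]=[C:7](C)[CH2:3]2)cc1`, what stands at its reacting atoms, and what margin belongs on a further step of its class? One new bond has to be made, C1-C3, and no bond is broken in the drawing. The step drawn here, read from left to right, is a 1,5-electrocyclisation of an N-vinyl nitrile imine. The reactant is an open chain of five atoms, C1, N6, N4, C7 and C3, with a substituent at each chain carbon but C3. C1 is joined by a triple bond to N6, which carries the formal positive charge. N4, the next atom along the chain, carries the formal negative charge and is bonded to C7. C7 holds a methyl group and is joined by a double bond to C3, a methylene end with two hydrogens. C1 bears a phenyl ring, and an acetyl group stands on that ring at the position opposite C1. The product is a neutral molecule built on a five-membered ring of three carbon atoms and two adjacent nitrogen atoms. The new bond C1-C3 joins the two ends of the chain, and C3 becomes the methylene group of the ring, with C1 and C7 as its two carbon neighbours. C1-N6 is drawn as a double bond in the product. C7-C3 drops to a single bond. N4-C7 rises to a double bond. The two levels differ in how the energy is computed, not in the structures: the geometries are those of B3LYP-D3(BJ)/def2-SVP; electronic energies in the gas phase are used throughout; each reaction energy is taken between the reactant and the product, each at its lowest located minimum. This step's reaction energy reads -40.1 kcal/mol at B3LYP-D3(BJ)/def2-SVP and -52.0 kcal/mol at ωB97M-V/def2-TZVP; that is a shift of -11.9 kcal/mol. Within the class, over 133 counted steps, the median shift is -11.2 kcal/mol and eight of ten fall between -12.4 kcal/mol and -10.3 kcal/mol; among those counted, this step lies inside that span. Given a further step of the class, the reaction energy at ωB97M-V/def2-TZVP is estimated as the one at B3LYP-D3(BJ)/def2-SVP less 11.2 kcal/mol, give or take 1.2 kcal/mol, that span's farthest reach from its median; what the margin covers is the shift's spread among the counted steps, not the error of either level. This step by the rule: -40.1 kcal/mol less 11.2 kcal/mol comes to -51.3 kcal/mol; the value computed at ωB97M-V/def2-TZVP is -52.0 kcal/mol; the difference, 0.7 kcal/mol, is inside the margin.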